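`N1[O:7][CH:8]1[CH2:5][OH:3]`

On seeing the structures, the forecaster thought of two oxygen groups trading places between two neighbouring carbons. The forecaster pictured each oxygen bridging both carbons at once at the transition state. It reasoned that such a doubly bridged arrangement should be costly, and it expected the barrier to be set by that cost rather than by any pull toward the product. The forecaster judged the energies of the two sides to be close. It reasoned that the two shifts would mirror each other in character, so the transition state should be central. O7 was expected to stand equally distant from C5 and C8, with both partial bonds stretched to the same length.

Now the structures as drawn. The reactant `N1[O:7][CH:8]1[CH2:5][OH:3]` has a three-membered ring of nitrogen, O7 and C8, and C8 carries the methylene carbon C5 with the hydroxyl oxygen O3 on it. The product `N1[O:7][CH2:5][CH:8]1[OH:3]` has a four-membered ring in which O7 is bonded to C5, and the hydroxyl group sits on C8. Four bonds change between the two drawings. C8-O3 forms and C5-O7 forms. C8-O7 breaks and C5-O3 breaks. The bond between C5 and C8 and the bond between nitrogen and O7 stand in both drawings. The reacting atoms C5, O3, C8 and O7 make up a ring of four at the saddle point.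

How long are the four bonds there? The calculation gives lengths of 1.74 Å for C8-O3 and 2.25 Å for C5-O7 and 1.93 Å for C8-O7 and 1.92 Å for C5-O3 at the transition state. On the two bonds of O7: C8-O7 at the transition state, 1.93 Å, is shorter than C5-O7, 2.25 Å. On the two breaking bonds: C8-O7 at the transition state, 1.93 Å, and C5-O3, 1.92 Å, are about the same.

The next question is what these lengths amount to as bonding. For that, charges are IAO charges and bond orders are Wiberg bond orders in the IAO basis, at B3LYP-D3(BJ)/def2-SVP on the data set's geometries. For the breaking bonds the calculation finds that the bond order of C8-O7 at the transition state, 0.24, is smaller than that of C5-O3, 0.45. For the forming bonds, the bond order of C5-O7 at the transition state, 0.32, is smaller than that of C8-O3, 0.54. On how far each bond of O7 has come: C8-O7 stands at 76% of its change in bond order at the transition state, and C5-O7 stands at 31% of its change in bond order. The hydroxyl oxygen gives an even picture: at the transition state, C5-O3 and C8-O3 are about equally far along. Over the whole set, on average the four forming and breaking bonds stand at 55% of their change in bond order at the transition state. The two oxygens carry -0.52 e on O7 and -0.53 e on O3.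

That leaves the energies, and a word on how they are counted: unless something else is named, an energy here is an electronic energy at B3LYP-D3/TZVP in the gas phase, and a barrier is counted from the reactant as the data set optimised it on its own. The saddle point and the energies, at B3LYP-D3/TZVP, come from the RGD1 data set, which assigned the saddle point to this reaction with a trained classifier and reports no path followed from it at a DFT level; ours, on the data set's geometries, are the bond orders and charges, at B3LYP-D3(BJ)/def2-SVP. For the forward step the calculation gives a 75.8 kcal/mol barrier in electronic energy at B3LYP-D3/TZVP in the gas phase (above the reactant as the data set optimised it on its own). The two sides are separated by a -0.1 kcal/mol reaction energy in electronic energy at B3LYP-D3/TZVP in the gas phase (between the molecules of the two sides, each as the data set optimised it on its own). The way back has a reverse barrier in electronic energy at B3LYP-D3/TZVP in the gas phase (above the product as the data set optimised it on its own) that comes to 75.9 kcal/mol.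

Now the verdicts, item by item. On the height of the barrier: the blind forecast of 52.0 kcal/mol for the barrier in electronic energy at B3LYP-D3/TZVP in the gas phase (above the reactant as the data set optimised it on its own) lies 23.8 kcal/mol under the calculated value. On the breaking bond of O7: the blind forecast of 1.95 Å for C8-O7 at the transition state is 0.02 Å longer than the calculated value and counts as a hit. On its forming bond: the forecast of 1.95 Å for C5-O7 is 0.30 Å shorter than the calculated value. On the position of the transition state: the blind forecast that the transition state would be central holds: the saddle point is central.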